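In `Fc1ccc([C:7]#[N+:9][S-:1])cc1`, C7 carries a para-fluorophenyl group and is triply bonded to N9, and N9 is bonded to a terminal sulfur, S1; N9 bears the formal positive charge and S1 the formal negative charge. In `CC(C)(C)[C:4]#[CH:6]`, C4 carries a tert-butyl group, C6 carries one hydrogen, and a triple bond joins these two carbons. Drawn in full, the step is `Fc1ccc([C:7]#[N+:9][S-:1])cc1.CC(C)(C)[C:4]#[CH:6]>>CC(C)(C)[c:4]1[c:7](-c2ccc(F)cc2)[n:9][s:1][cH:6]1`. The step drawn here, read from left to right, is a 1,3-dipolar cycloaddition of a nitrile sulfide to an alkyne. The product, `CC(C)(C)[c:4]1[c:7](-c2ccc(F)cc2)[n:9][s:1][cH:6]1`, is an isothiazole, with a five-membered ring made up of C4, C7, N9, S1 and C6. Two bonds form. C7-C4 joins the carbon of the nitrile sulfide to the alkyne carbon that bears the tert-butyl group, and S1-C6 joins the sulfur to the alkyne carbon that bears hydrogen. The drawing shows no bond that is gone entirely, and every atom of both reactants stands in the product. C7-N9 and C4-C6, drawn as triple bonds on the reactant side, are ring bonds on the product side. The formal charges on N9 and S1 are absent from the product. S1 has one neighbour, N9, in the reactant and two, N9 and C6, in the product. In the product, C7 and C4 each have three neighbours, none of them hydrogen, and the para-fluorophenyl and tert-butyl groups stand on adjacent ring carbons. C6, bonded to S1 and C4, carries the hydrogen of the alkyne. The energies are electronic, in the gas phase; reaction energies are differences between the separate, relaxed molecules of the two sides; the geometries come from B3LYP-D3(BJ)/def2-SVP and stay the same at both levels. For this step the calculation gives a reaction energy of -62.2 kcal/mol at B3LYP/def2-SVP and of -73.7 kcal/mol at B3LYP-D3(BJ)/def2-SVP: the reaction energy shifts by -11.5 kcal/mol. Over 396 counted steps of this class, the median shift is -8.8 kcal/mol, with eight of ten between -10.6 kcal/mol and -7.0 kcal/mol; among those counted, this step lies under that span. On a further step of the class, its reaction energy at B3LYP/def2-SVP less 8.8 kcal/mol stands for the one at B3LYP-D3(BJ)/def2-SVP, usually to within 1.8 kcal/mol, that span's farthest reach from its median; it is the shift's spread that the margin measures: how near either level comes to the true value is another matter. On this step: -62.2 kcal/mol less 8.8 kcal/mol gives -71.0 kcal/mol, against -73.7 kcal/mol at B3LYP-D3(BJ)/def2-SVP, a gap of 2.7 kcal/mol, outside the margin.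

How often such an estimate holds was counted on some computed cases of the class; for further cases it may hold less often.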